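How much energy stands between this aryl radical and its ring-closed product?

The step as drawn: `c1(OC[CH:9]=[CH2:3])c(C(=O)Nc2n[nH]nn2)cc(c[c:4]1)SC>>[CH:9]1[CH2:3][c:4]2cc(cc(C(Nc3nn[nH]n3)=O)c2OC1)SC`

What happens here is an attack of an aryl radical on an allyl group that makes a six-membered ring.

Which atoms take part? C4 is the ring carbon with the open valence. One of its ring neighbours carries hydrogen, and the other carries the oxygen of the allyl group. From that oxygen the chain runs through a methylene group to C9 and then to the terminal carbon C3.

Which bonds change? C3-C4 forms. C3-C9 turns into a single bond, and in the product the open valence sits on C9.

What stands near the reacting atoms? The amide with its tetrazole ring sits on the ring carbon beyond the oxygen-bearing one. The methylsulfanyl group sits on the carbon beyond the hydrogen-bearing neighbour of C4. Neither group is bonded to C3, C4 or C9.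

How far apart are the two carbons at the saddle point, and is the alkene bond stretched there? The optimised structure has C3-C4 at 2.33 Å at the transition state and a C3-C9 distance of 1.34 Å at the transition state. That second length stands beside C3-C9 at 1.32 Å at the start of the path and a C3-C9 distance of 1.49 Å at the path's product end. The new bond shows C3-C4 at 1.51 Å at the product end.

How high is the climb? For the energies, the zero is the minimum at the start of the path, in gas-phase electronic energy. Behind energies and coordinates stands a neural network potential, OrbMol v2. This step has a barrier of 7.2 kcal/mol. The path started from one initial conformer.

Where does the step finish? The calculation assigns it a reaction energy of -38.1 kcal/mol, between the two end minima. The potential was built to copy ωB97M-V with def2-TZVPD.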